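The bonds to be made and broken stand in the drawing of the step: `CC[S@@:3](=O)[O:1][CH2:5][C:2]#[C:7]c1ccccc1F>>CC[S:3](=O)(=[O:1])[C:7](c1ccccc1F)=[C:2]=[CH2:5]`. C7-S3 has to form and C5-O1 has to break. Reading the left side as a chemist at the bench reads any drawing, S3 carries the ethyl group, a doubly bonded oxygen and O1. O1 is joined to the methylene carbon C5, C5 to C2, and C2 by a triple bond to C7, which bears the fluorinated phenyl ring. On the right side S3 is bonded directly to C7 and holds two doubly bonded oxygens, one of them O1, while C7, C2 and C5 make a chain joined by two double bonds. Along the way C2-C5 rises to a double bond and O1-S3 rises to a double bond, and C7-C2, drawn triple on the left, is drawn double on the right. The step drawn here, read from left to right, is a [2,3] rearrangement of a propargyl sulfinate to an allenyl sulfone.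

The saddle point and the minima on both sides were optimised at B3LYP-D3(BJ)/def2-SVP, and every other level here is a single point on those geometries. At the saddle point the reacting atoms form a ring of five atoms. When I take a barrier from a paper, it comes to me as a bare figure, and I want to see the level behind it. How high is the barrier to this step? How far does that figure differ from level to level while the structures stay as they are?

Before any figure: energies are given in electronic energy at B3LYP-D3(BJ)/def2-SVP in the gas phase and a barrier is counted from the reactant at its lowest located minimum, unless something else is named.

The first single point keeps the name of the method and swaps the basis set. In electronic energy in the gas phase, the change from B3LYP-D3(BJ)/def2-SVP to B3LYP-D3(BJ)/def2-TZVP//B3LYP-D3(BJ)/def2-SVP lowers the barrier, counted from the reactant at its lowest located minimum, by 6.6 kcal/mol. Next is a level with another method and another basis set. In electronic energy in the gas phase, the change from B3LYP-D3(BJ)/def2-SVP to M06-2X/6-311+G(d,p)//B3LYP-D3(BJ)/def2-SVP raises the barrier, counted from the reactant at its lowest located minimum, by 2.0 kcal/mol. The third single point goes back to the basis set of the first and brings a new method. In electronic energy in the gas phase, the change from B3LYP-D3(BJ)/def2-SVP to ωB97M-V/def2-TZVP//B3LYP-D3(BJ)/def2-SVP lowers the barrier, counted from the reactant at its lowest located minimum, by 6.9 kcal/mol. The fourth uses that basis set as well, with yet another method. In electronic energy in the gas phase, the change from B3LYP-D3(BJ)/def2-SVP to ωB97X-D/def2-TZVP//B3LYP-D3(BJ)/def2-SVP lowers the barrier, counted from the reactant at its lowest located minimum, by 5.3 kcal/mol.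

Now to the barriers themselves, in the same sequence of levels. With the saddle point and the minima on both sides kept as optimised at B3LYP-D3(BJ)/def2-SVP, the barrier in electronic energy above the reactant at its lowest located minimum in the gas phase comes to 33.0 kcal/mol at B3LYP-D3(BJ)/def2-SVP, 26.4 kcal/mol at B3LYP-D3(BJ)/def2-TZVP, 35.0 kcal/mol at M06-2X/6-311+G(d,p), 26.1 kcal/mol at ωB97M-V/def2-TZVP and 27.7 kcal/mol at ωB97X-D/def2-TZVP.

Where does the product lie against the reactant at each level? The level of the geometry comes first, with a reaction energy of 0.4 kcal/mol at B3LYP-D3(BJ)/def2-SVP in the gas phase, in electronic energy, between the reactant and the product, each at its lowest located minimum. The swapped basis set brings a reaction energy of -12.5 kcal/mol at B3LYP-D3(BJ)/def2-TZVP//B3LYP-D3(BJ)/def2-SVP in the gas phase, in electronic energy, between the reactant and the product, each at its lowest located minimum. The next single point returns a reaction energy of 1.5 kcal/mol at M06-2X/6-311+G(d,p)//B3LYP-D3(BJ)/def2-SVP in the gas phase, in electronic energy, between the reactant and the product, each at its lowest located minimum. Then there is a reaction energy of -12.1 kcal/mol at ωB97M-V/def2-TZVP//B3LYP-D3(BJ)/def2-SVP in the gas phase, in electronic energy, between the reactant and the product, each at its lowest located minimum. The last of the series is a reaction energy of -12.8 kcal/mol at ωB97X-D/def2-TZVP//B3LYP-D3(BJ)/def2-SVP in the gas phase, in electronic energy, between the reactant and the product, each at its lowest located minimum.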